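Two bonds have to break in `O=[C:8]1[CH2:6]/[C:1](=C\Cc2ccccc2)[O:3]1>>O=[C:8]=[O:3].C(Cc1ccccc1)=[C:1]=[CH2:6]`: C6-C8 and O3-C1. C6-C1 and C8-O3 each rise to a double bond.

As drawn, from left to right, this step is a loss of carbon dioxide from a 4-alkylidene beta-lactone to an allene.

What is the reactant? `O=[C:8]1[CH2:6]/[C:1](=C\Cc2ccccc2)[O:3]1` is a four-membered ring of C1, C6, C8 and O3. C8 is the carbonyl carbon of the lactone: it carries a doubly bonded oxygen outside the ring and is joined to O3 and C6. C6 is a methylene carbon with two hydrogens. C1 stands between C6 and O3 and carries a double bond outside the ring to an unlabelled methine carbon, whose substituent is a benzyl group.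

Where does the ring part? C6-C8 and O3-C1 lie opposite each other in the ring, so it comes apart into two fragments, one with C8 and O3, the other with C1 and C6.

What is new in each product? In `O=[C:8]=[O:3]`, C8 bears two double bonds, one of them to O3, which is now a terminal oxygen. In `[CH2:6]=[C:1]=CCc1ccccc1`, C1 bears two double bonds and no oxygen, one of them to C6, which is now a methylene end.

On geometries from B3LYP-D3(BJ)/def2-SVP throughout: electronic energies in the gas phase, with barriers from the reactant at its lowest located minimum.

This step's barrier is 52.0 kcal/mol at M06-2X/def2-TZVP and 50.8 kcal/mol at ωB97M-V/def2-TZVP: it moves by -1.2 kcal/mol.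

Of its class 60 steps are computed alike: for them that move has a median of -1.1 kcal/mol, and eight of ten lie between -1.4 kcal/mol and -0.7 kcal/mol: this step lies inside that span.

Take the barrier at M06-2X/def2-TZVP of a next step computed alike and add the median of its class; the barrier at ωB97M-V/def2-TZVP should lie within 0.4 kcal/mol of that: the sum lay that near in eight of ten or more of the steps counted.

For this step the sum of 52.0 kcal/mol and the median is 50.9 kcal/mol; the barrier at ωB97M-V/def2-TZVP is 50.8 kcal/mol, 0.1 kcal/mol away, within the allowance; without the median the distance is 1.2 kcal/mol.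

This step is one of the 60 steps counted.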